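What sits around the reacting atoms? In the alkene `C/[CH:1]=[CH:8]\C` the two doubly bonded carbons C1 and C8 each carry one methyl group and one hydrogen. In the diamine `C[C:7](N)([NH2:4])[CH3:9]` the carbon C7 carries two methyl groups, one of them C9, and two amino groups, one of them N4 with its hydrogen H4.

Which bonds have to change? H4-C1 forms and C9-C8 forms, while N4-H4 breaks and C7-C9 breaks. The products are the amidine `[H]/N=C(\C)N` and the alkane `CCC(C)C`. The reacting atoms form a ring of six atoms at the saddle point.

What would one expect from the structures alone? The forecaster reasoned that a methyl carbon has neither a lone pair nor a pi system to bind it to two carbons at once. It reasoned that the bond from C7 to C9 would have to be stretched a great deal while the new bond to C8 would give little back, so the barrier should be very high. The forecaster thought that the amino groups on C7 would help somewhat. It expected the polar, easily stretched bond from N4 to the light H4 to be well lengthened at the saddle point, with H4 still fairly distant from C1. The forecaster concluded that N4-H4 would be further along than H4-C1.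

The RGD1 data set reports no path followed from this saddle point at a DFT level; it assigned the saddle point to this reaction with a trained classifier. The saddle point and the energies are the set's: electronic energies at B3LYP-D3/TZVP in the gas phase, each side as the set optimised it, each molecule on its own. Ours, at B3LYP-D3(BJ)/def2-SVP on the set's geometries, are the bond orders (Wiberg, IAO basis) and the IAO charges.

How long are the four bonds at the saddle point? The optimised structure has H4-C1 at 1.69 Å and C9-C8 at 2.34 Å and N4-H4 at 1.09 Å and C7-C9 at 2.71 Å at the transition state. For the forming bond to hydrogen, the forecast of 1.45 Å for H4-C1 was 0.24 Å too short. The forecast of 1.30 Å for N4-H4 was 0.21 Å too long.

How far has each bond come? On the methyl side, C7-C9 has made 80% of its change in bond order, and C9-C8 has made 42% of its change in bond order. On the hydrogen side, N4-H4 has made 24% of its change in bond order, and H4-C1 has made 18% of its change in bond order. Between the two bonds of C9, C7-C9 is further along than C9-C8 at the transition state. Comparing the two breaking bonds, at the transition state, N4-H4 is less advanced than C7-C9. About the two bonds of H4, the blind forecast that N4-H4 would be further along than H4-C1 at the transition state has the numbers leaning in its favour: the bond orders put N4-H4 ahead, though it does not lead by enough on every measure for a firm call.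

Where does the saddle point stand between the two sides? In the calculation the four forming and breaking bonds have made 41% of their change in bond order on average at the transition state, and this is a central transition state.

How high is the barrier? The calculation gives a barrier of 76.1 kcal/mol above the separate reactants. On this height, the blind forecast of 58.0 kcal/mol for the barrier was 18.1 kcal/mol too low.

How do the two sides compare? The computed energies yield a reaction energy that comes to -16.1 kcal/mol. The way back faces a 92.2 kcal/mol reverse barrier above the separate products.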